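A: What can be said about this barrier before anything is computed for this molecule? I propose to read the drawings, then look at the calculated climb, and only then ask how near a class of related rearrangements came.

B: Start with the drawings, then.

A: The reactant is `N[C:5](N)=[N:4]O[C:9](=O)[OH:7]`. C5 carries two amino groups and is drawn with a double bond to N4. N4 is joined through an oxygen atom to C9, and C9 bears a doubly bonded oxygen and the hydroxyl oxygen O7. The product is `N[C:5](N)([N:4]1O[C:9]1=O)[OH:7]`.

B: Which bonds must change to get there?

A: C9-N4 forms, and with the oxygen between these two atoms a three-membered ring appears in the product. C5-O7 forms, while C9-O7 breaks. So the hydroxyl group moves from C9 to C5. C5-N4 drops to a single bond.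

B: And the reacting atoms at the saddle point?

A: N4, C5, O7 and C9 form a ring of four atoms there.

B: How high is the climb for this molecule itself? Give me the convention beforehand.

A: The convention: barriers are counted from the minimum at the reactant end of the path; unless something else is named they are given in electronic energy, in the gas phase, at ωB97M-V/def2-TZVP//B3LYP-D3(BJ)/def2-SVP. For this rearrangement the calculation gives a 68.5 kcal/mol barrier in electronic energy above the minimum at the reactant end of the path at ωB97M-V/def2-TZVP//B3LYP-D3(BJ)/def2-SVP in the gas phase. Across the path it finds a reaction energy of 38.4 kcal/mol in electronic energy between the minima at the two ends of the path at ωB97M-V/def2-TZVP//B3LYP-D3(BJ)/def2-SVP in the gas phase.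

B: Now to the related rearrangements.

A: Here is the definition, and then the count.

What makes these reactions one class: C9-N4 and C5-O7 form, C9-O7 breaks, and C5-N4 changes its bond order; one reactant molecule; the RGD1 data set, computed anew at B3LYP-D3(BJ)/def2-SVP. Nothing else is shared by rule.

The numbers of the class are counted over 47 of the reactions of this class from the RGD1 data set that we have computed anew, each with a path of our own that joins its two ends.

B: Where does its anchor lie?

A: The card has a median barrier of the class of 63.2 kcal/mol in electronic energy above the minimum at the reactant end of the path.

B: And what does it say for our molecule when our molecule is kept out of the count?

A: As computed, the class card's estimate of 62.8 kcal/mol for the barrier in electronic energy above the minimum at the reactant end of the path at ωB97M-V/def2-TZVP//B3LYP-D3(BJ)/def2-SVP in the gas phase, made without this reaction, came out 5.7 kcal/mol too low.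

B: How trustworthy is such a card by its own test?

A: The test yields a mean absolute error of 12.3 kcal/mol for the card's own estimate of the barrier in electronic energy (the median of the other members), each member left out in turn. In the same test, for 2% of the members the left-out estimate lies within two kcal/mol of the calculated barrier.

B: Then the lengths. What does the card show for the two bonds to O7?

A: There is a median C5-O7 length of 1.72 Å at the transition states of the class and a median C9-O7 length of 2.18 Å.

B: And our own saddle point?

A: The optimised structure has C9-N4 at 1.48 Å and C5-O7 at 1.86 Å and C9-O7 at 1.82 Å at the transition state.

B: How did the card do on the ring-closing bond?

A: For that bond, the class card's estimate of 2.21 Å for C9-N4 at the transition state, made without this reaction, came out 0.73 Å too long. The class itself has a 10th-percentile C9-N4 length of 1.50 Å at the transition states of the class.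

B: And on the other two?

A: For the new bond to C5, the class card's estimate of 1.71 Å for C5-O7 at the transition state, made without this reaction, came out 0.15 Å too short. For the bond that opens, the class card's estimate of 2.18 Å for C9-O7 at the transition state, made without this reaction, came out 0.36 Å too long.

B: How do these two lengths compare in our case?

A: C5-O7 at the transition state, 1.86 Å, is longer than C9-O7, 1.82 Å.

B: One more question: how far has the ring closure come relative to the hydroxyl transfer? Define your measure.

A: The measure: bond orders are Wiberg bond orders in the IAO basis, at B3LYP-D3(BJ)/def2-SVP. By it, at the transition state, C9-N4 is further along than C5-O7, and at the transition state, C9-O7 is less advanced than C9-N4.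

B: And where on the path does the saddle point lie?

A: By the calculation, this is a late transition state.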